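On seeing `C[C:4](C)([C:5](N)=O)[CH2:9][O:2]N>>C[C:4](C)=[CH2:9].N[O:2][C:5](N)=O`, the forecaster thought first of a fragmentation in a single act. The drawing gives the bookkeeping and nothing beyond it. On the left, C4 carries two methyl groups, the carbamoyl carbon C5 and the methylene carbon C9, and C9 is joined through O2 to an amino nitrogen. On the right, C5 sits on O2, and C4 and C9 stand alone in the alkene. Reading the two sides, C5-O2 forms, C4-C5 breaks, C9-O2 breaks, and C4-C9 rises to a double bond. How the atoms get there is what has to be asked.

The forecaster pictured C5 moving from C4 to O2 during the loosening of C9-O2, all within one cyclic arrangement of four atoms. How hard should such a passage be? The forecaster judged four-centre passages of this kind to be unfavourable in geometry and in orbitals. It reasoned, mistakenly, that no lone pair would stand ready to assist, when in fact O2 has lone pairs and can offer one to the carbonyl carbon C5. It expected some relief from the carbonyl carbon C5 taking up negative charge through the amide group. It expected more relief from the tertiary centre C4 carrying positive character. The amino group on O2 should also help the leaving oxygen to carry charge. The forecaster concluded that these aids would soften the barrier only in part.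

And the geometry? The forecaster argued that the new bonds could form only with substantial loosening of the old ones. It expected both C4-C5 and C9-O2 to be strongly stretched at the transition state. It expected the old bonds to be partly broken and the new ones partly formed, with the transition state lying centrally between reactant and products.

Before any energy, what has to be known is whether a single saddle point connects the two sides. The calculation locates one with a single imaginary frequency of 643i cm-1, and the path runs in one stage. Each stretched bond now has to be checked in turn, starting from its length in the reactant. The optimised structures have C4-C5 at 1.54 Å at the reactant end of the path and C4-C5 at 2.05 Å at the transition state. The forecast of 2.15 Å for C4-C5 was 0.10 Å too long, which counts as a hit. The second breaking bond needs the same check, and the computed path has C9-O2 at 1.41 Å at the reactant end of the path and C9-O2 at 1.92 Å at the transition state. On that carbon-oxygen distance, the forecast of 1.95 Å for C9-O2 was 0.03 Å too long, which counts as a hit. For the forming bond the computed path has C5-O2 at 1.68 Å and C5-O2 at 1.36 Å at the product end of the path.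

How high is the climb through this arrangement? Energies need a convention: energies are given in electronic energy at ωB97M-V/def2-TZVP//B3LYP-D3(BJ)/def2-SVP in the gas phase, unless something else is named, and a barrier is counted from the minimum at the reactant end of the path. The calculation gives a barrier of 70.9 kcal/mol in electronic energy above the minimum at the reactant end of the path at ωB97M-V/def2-TZVP//B3LYP-D3(BJ)/def2-SVP in the gas phase. The blind forecast of 58.0 kcal/mol for the barrier in electronic energy above the minimum at the reactant end of the path at ωB97M-V/def2-TZVP//B3LYP-D3(BJ)/def2-SVP in the gas phase was 12.9 kcal/mol too low. What of the overall balance of the step? It comes with a 3.1 kcal/mol reaction energy in electronic energy between the minima at the two ends of the path at ωB97M-V/def2-TZVP//B3LYP-D3(BJ)/def2-SVP in the gas phase.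

Lengths say where the atoms are, and they leave open how the bonding is shared out. One measure remains to be defined: by bond order is meant the Wiberg bond order in the IAO basis, by charge the IAO charge, at B3LYP-D3(BJ)/def2-SVP. The optimised structure carries a bond order of 0.57 for C5-O2 at the transition state, a bond order of 0.39 for C4-C5 and a bond order of 0.39 for C9-O2. The alkene bond appears with a bond order of 1.34 for C4-C9. How far has each bond come from where it started? C5-O2 has made 55% of its change in bond order; C4-C5 has made 57% of its change in bond order; C9-O2 has made 60% of its change in bond order. At the transition state, C4-C5 and C5-O2 are about equally far along, and along the path C5-O2 and C4-C5 change together. Which motion carries the crossing itself? C5-O2 makes up 20% of the stretching of the three forming and breaking bonds in the imaginary mode; C4-C5 makes up 51% of the stretching of the three forming and breaking bonds in the imaginary mode; C9-O2 makes up 29% of the stretching of the three forming and breaking bonds in the imaginary mode. Two overall figures remain to be read: the three forming and breaking bonds have made 57% of their change in bond order on average at the transition state, and the calculation assigns a synchronicity of 0.98 at the transition state. Where on the path does the saddle point stand? The blind forecast that the transition state would be central holds: the transition state is central.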